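The bonds to account for in `c1cccc(n1)SCCC(N(C[CH:3]=[CH2:8])c1[c:1]c(Cl)ccc1C1=NCCO1)=O>>c1(Cl)[c:1]2c(c(cc1)C1OCCN=1)N(C[C@H:3]2[CH2:8])C(=O)CCSc1ncccc1` are C3-C1 and C8-C3. C3-C1 forms, between the ring carbon C1, which carries the unpaired electron, and the inner alkene carbon C3. C8-C3 falls to a single bond, and in the product the unpaired electron sits on the methylene carbon C8.

What happens here is a closure of a five-membered ring by an aryl radical on an allyl group.

What stands next to the reacting atoms? On the arene, C1 is flanked by the carbon bearing chlorine and the carbon bearing the amide nitrogen. C3 is joined to a methylene group, and that methylene group is bonded to the same nitrogen. The nitrogen also bears an acyl chain ending in a pyridyl sulfide, and the carbon on the other side of the nitrogen-bearing carbon carries a ring with nitrogen and oxygen in it.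

How close do C1 and C3 stand at the saddle point, and how long is C8-C3 there? The computed saddle point has C3-C1 of length 2.35 Å at the saddle point, alongside C8-C3 at 1.34 Å at the saddle. For the drawn double and single bond, the computation finds C8-C3 measuring 1.33 Å at the path's reactant end and C8-C3 at 1.48 Å in the path's last minimum. The closed ring has C3-C1 of length 1.52 Å at the product end of the path.

What is the barrier, and where does the step end? For the energies, the measure is gas-phase free energy (low modes after Grimme, at 298 K and 1 atm), from the reactant-side minimum. Both geometries and energies are those of the neural network potential OrbMol v2. The calculation shows a barrier of 1.7 kcal/mol. For the whole step, the figure is a -34.0 kcal/mol reaction energy from start to end of the path. The path began from one starting conformer. The potential approximates ωB97M-V in def2-TZVPD.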